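`O=[N+]([O-])c1ccc([N:4]=[N+:7]=[N-:6])cc1.CN(C)[CH:2]=[CH2:3]`

N4 is the azide nitrogen attached to a benzene ring, and that ring carries a nitro group para to it. N7 stands in the middle of the azide chain, and N6 is its open end, with no substituent. In the alkene, C2 carries the dimethylamino group and C3 is a methylene end. The step as drawn is `O=[N+]([O-])c1ccc([N:4]=[N+:7]=[N-:6])cc1.CN(C)[CH:2]=[CH2:3]>>CN(C)[C@H:2]1[N:4](c2ccc([N+](=O)[O-])cc2)[N:7]=[N:6][CH2:3]1`.

The step drawn here, read from left to right, is a 1,3-dipolar cycloaddition of an azide to an alkene.

Two bonds form. N4-C2 joins the nitrogen bearing the ring to the carbon bearing the dimethylamino group, and N6-C3 joins the open end of the azide to the methylene end. C2-C3 drops to a single bond, and so does N4-N7. The product holds a ring of five atoms: C2, N4, N7, N6 and C3.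

How high is the barrier of this step? And does that height stay put when the kind of energy changes? What follows is electronic energy at ωB97M-V/def2-TZVP on geometries from B3LYP-D3(BJ)/def2-SVP in the gas phase, with each barrier counted from the separated molecules, wherever nothing else is named. The calculation gives a barrier of 11.2 kcal/mol at ωB97M-V/def2-TZVP//B3LYP-D3(BJ)/def2-SVP in the gas phase, in electronic energy, above the separated molecules.

What does zero-point energy do to this number? Zero-point energy is the vibrational energy that a molecule keeps even at absolute zero. With this term included, the step has a barrier of 12.3 kcal/mol at ωB97M-V/def2-TZVP//B3LYP-D3(BJ)/def2-SVP in the gas phase, in electronic energy with zero-point energy, above the separated molecules. At B3LYP-D3(BJ)/def2-SVP in the gas phase, electronic energy with zero-point energy in place of electronic energy raises the barrier, counted from the separated molecules, by 1.1 kcal/mol.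

Enthalpy is the next question. Here the saddle point stands at a barrier of 12.0 kcal/mol at ωB97M-V/def2-TZVP//B3LYP-D3(BJ)/def2-SVP in the gas phase, in enthalpy, above the separated molecules. At B3LYP-D3(BJ)/def2-SVP in the gas phase, enthalpy in place of electronic energy moves the barrier, counted from the separated molecules, by 0.8 kcal/mol: the two values count as about the same.

What happens in free energy? The step now shows a barrier of 24.6 kcal/mol at ωB97M-V/def2-TZVP//B3LYP-D3(BJ)/def2-SVP in the gas phase, in free energy (harmonic, 1 atm), above the separated molecules. At B3LYP-D3(BJ)/def2-SVP in the gas phase, free energy (harmonic, 1 atm) in place of electronic energy raises the barrier, counted from the separated molecules, by 13.4 kcal/mol.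

How much depends on the treatment of the low modes? The answer here is a barrier of 25.8 kcal/mol at ωB97M-V/def2-TZVP//B3LYP-D3(BJ)/def2-SVP in the gas phase, in free energy (low modes after Grimme, 1 atm), above the separated molecules. At B3LYP-D3(BJ)/def2-SVP in the gas phase, free energy (low modes after Grimme, 1 atm) in place of electronic energy raises the barrier, counted from the separated molecules, by 14.6 kcal/mol.

And what does the standard state do? The harmonic treatment now yields a barrier of 22.7 kcal/mol at ωB97M-V/def2-TZVP//B3LYP-D3(BJ)/def2-SVP in the gas phase, in free energy (harmonic, 1 M), above the separated molecules. The low-mode treatment yields a barrier of 23.9 kcal/mol at ωB97M-V/def2-TZVP//B3LYP-D3(BJ)/def2-SVP in the gas phase, in free energy (low modes after Grimme, 1 M), above the separated molecules.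

Where does the step lead? The step has a reaction energy of -21.8 kcal/mol at ωB97M-V/def2-TZVP//B3LYP-D3(BJ)/def2-SVP in the gas phase, in electronic energy, between the minima at the two ends of the path. It also shows a reaction energy of -16.2 kcal/mol at B3LYP-D3(BJ)/def2-SVP in the gas phase, in electronic energy, between the minima at the two ends of the path.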